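Question: what does "the barrier" of the ring closure between `CC#[N+][O-]` and `CC(=O)/C=C/C(F)(F)F` mean, and from which starting point is it counted?

Answer. Begin with the drawn structures. In `C[C:1]#[N+:6][O-:5]` the carbon C1 bears a methyl group and is triply bonded to N6, which carries a formal positive charge; O5 carries the formal negative charge. In `CC(=O)/[CH:2]=[CH:7]/C(F)(F)F` the alkene carbon C2 bears an acetyl group, and C7 bears a trifluoromethyl group. In the product `CC(=O)[C@@H:2]1[C:1](C)=[N:6][O:5][C@H:7]1C(F)(F)F`, C1-C2 is a new bond and O5-C7 is a new bond. C1-N6 drops to a double bond, and C2-C7 drops to a single bond. The product ring has five members, and both partners end up in one molecule.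

One saddle point lies between these structures. How high is it, in which kind of energy, and above what? A convention is needed before any value: unless something else is named, an energy here is an electronic energy at ωB97M-V/def2-TZVP on geometries from B3LYP-D3(BJ)/def2-SVP in the gas phase, and a barrier is counted from the separated molecules. In that convention the calculation gives a barrier in electronic energy above the separated molecules at ωB97M-V/def2-TZVP//B3LYP-D3(BJ)/def2-SVP in the gas phase that comes to 7.9 kcal/mol.

Now the kind of energy is changed, one kind at a time, and the zero stays as it is. With the vibrational ground level included, the computed value is a barrier in electronic energy with zero-point energy above the separated molecules at ωB97M-V/def2-TZVP//B3LYP-D3(BJ)/def2-SVP in the gas phase that comes to 9.0 kcal/mol. The thermal step comes next, and here the saddle point shows a barrier in enthalpy above the separated molecules at ωB97M-V/def2-TZVP//B3LYP-D3(BJ)/def2-SVP in the gas phase that comes to 8.3 kcal/mol. What does the free energy do to a step that joins two molecules into one? The harmonic treatment yields a barrier in free energy (harmonic, 1 atm) above the separated molecules at ωB97M-V/def2-TZVP//B3LYP-D3(BJ)/def2-SVP in the gas phase that comes to 21.6 kcal/mol. With the soft vibrations handled differently, the result is a barrier in free energy (low modes after Grimme, 1 atm) above the separated molecules at ωB97M-V/def2-TZVP//B3LYP-D3(BJ)/def2-SVP in the gas phase that comes to 22.0 kcal/mol. The standard state of a free energy for dissolved species is the agreed reference concentration at which every species is taken, in place of the reference pressure used for a gas. Moved to that reference, the same treatment of soft vibrations leads to a barrier in free energy (low modes after Grimme, 1 M) above the separated molecules at ωB97M-V/def2-TZVP//B3LYP-D3(BJ)/def2-SVP in the gas phase that comes to 20.1 kcal/mol.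

Last comes the starting point of the count. The two partners can form a complex ahead of the saddle point, and this complex is a second zero. Counted from it, the optimised structures give a barrier in electronic energy above the complex of the two partners at ωB97M-V/def2-TZVP//B3LYP-D3(BJ)/def2-SVP in the gas phase that comes to 15.4 kcal/mol. In free energy from this same zero, the step has a barrier in free energy (low modes after Grimme, 1 atm) above the complex of the two partners at ωB97M-V/def2-TZVP//B3LYP-D3(BJ)/def2-SVP in the gas phase that comes to 17.1 kcal/mol. How far apart do the two zeros lie on the geometry level itself? There, counted from the complex of the two partners the barrier in electronic energy at B3LYP-D3(BJ)/def2-SVP in the gas phase is 9.5 kcal/mol higher than counted from the separated molecules. The depth of the complex is no sharp number here: in a double-zeta basis close partners borrow each other's basis functions, and that lowers both the complex and the transition state by a few kcal/mol against the separated molecules.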